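Student: What happens when these two molecules meet?

Tutor: What does the transition state between these structures look like, and how high does it stand? Begin with the step as drawn: `CC(C)[C:5]#[N+:7][O-:8].CN(C)C(=O)[C:4]#[N:9]>>CC(C)[c:5]1[n:7][o:8][c:4](C(=O)N(C)C)[n:9]1`

As drawn, from left to right, this step is a 1,3-dipolar cycloaddition of a nitrile oxide to a cyano group.

Partner A is `CC(C)[C:5]#[N+:7][O-:8]`, which bears C5, N7 and O8, and partner B is `CN(C)C(=O)[C:4]#[N:9]`, which bears C4 and N9. Read the drawing atom by atom. In partner A, C5 carries the isopropyl group and a triple bond to N7; N7 bears a formal positive charge and is bonded to O8, which bears a formal negative charge. In partner B, C4 carries the dimethylamide group and a triple bond to N9. Now look at the product. Two bonds form, C5-N9 and O8-C4, and the product is a ring of five atoms. The bonds C5-N7, N7-O8 and N9-C4 all stay in that ring, where C5 still carries the isopropyl group and C4 the dimethylamide group.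

Does the path pass through an intermediate? Along the path the bonds change in one stage.

How long are the new contacts at the top of the path? The calculation places them at 2.00 Å for C5-N9 and 2.22 Å for O8-C4 at the transition state. The finished ring has C5-N9 at 1.38 Å at the product end of the path and O8-C4 at 1.34 Å.

Lengths are one measure; bond orders are another. The charges are IAO charges and the bond orders are of Wiberg's kind, in the IAO basis, at B3LYP-D3(BJ)/def2-SVP. The bond order of C5-N9 at the transition state, 0.34, is larger than that of O8-C4, 0.22. Measured against the product, C5-N9 has covered 28% of the way to its product bond order at the transition state, and O8-C4 has covered 19% of the way to its product bond order. On average the two forming bonds stand at 24% of their change in bond order, and the computed structure has a synchronicity of 0.81 at the transition state. What of the bonds already present? The same structure has N7-O8 with a bond order of 1.33 at the transition state, C5-N7 with a bond order of 2.12 and N9-C4 with a bond order of 2.56. Where does this point lie between the two ends? This is an early transition state.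

Which partner gives electrons to which? Start with the frontier orbitals: the gap from the HOMO of partner B to the LUMO of partner A at B3LYP-D3(BJ)/def2-SVP, 8.1 eV, is larger than the gap from the HOMO of partner A to the LUMO of partner B at B3LYP-D3(BJ)/def2-SVP, 5.3 eV. The charges of the two partners answer the same question: partner A has given up 0.03 e of charge at the transition state, and partner B has taken up 0.03 e of charge at the transition state.

Now for energies. What follows is electronic energy at ωB97M-V/def2-TZVP on geometries from B3LYP-D3(BJ)/def2-SVP in the gas phase, with each barrier counted from the separated molecules, wherever nothing else is named. What does it cost to bend each partner into its shape at the top of the path? In the calculation, the electronic distortion energy of partner A at B3LYP-D3(BJ)/def2-SVP in the gas phase, 23.0 kcal/mol, is larger than that of partner B, 2.6 kcal/mol. Against that cost stands an electronic interaction energy of -19.1 kcal/mol between the two distorted partners at the transition state at B3LYP-D3(BJ)/def2-SVP in the gas phase.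

How high is the climb, then? The calculation gives a barrier of 9.8 kcal/mol at ωB97M-V/def2-TZVP//B3LYP-D3(BJ)/def2-SVP in the gas phase, in electronic energy, above the separated molecules.

And where does the step end? The product side lies at a reaction energy of -58.7 kcal/mol at ωB97M-V/def2-TZVP//B3LYP-D3(BJ)/def2-SVP in the gas phase, in electronic energy, between the separate, relaxed molecules of the two sides.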